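Student: If somebody sees only the drawn structures of this fragmentation, how high a barrier and what kind of saddle point can they foresee, and how does that compare with the calculation?

Tutor: Let us begin with what the forecaster could see. It had the reactant `N[C@@H:7]([CH:3]=O)[C:6](=[O:9])[NH2:8]` and the two products `N[CH:7]=[C:6]=[O:9]` and `O=[CH:3][NH2:8]`, the list of bonds that change, and the method. It had no energy, no length and no bond order. From the drawings alone anyone can read the following. C7 carries the formyl carbon C3 and the amide carbon C6, and C6 carries the amide nitrogen N8. In the products N8 sits on C3. The bond N8-C3 forms, C7-C3 breaks and C6-N8 breaks, and C7-C6 rises to a double bond. The reacting atoms N8, C6, C7 and C3 make up a ring of four atoms at the saddle point.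

Now the reasoning. The forecaster argued that two sigma bonds would have to be given up for one new sigma bond and one new pi bond. It reasoned that the amide nitrogen should be a poor nucleophile and, mistakenly, that the formyl carbon should offer the forming bond scant help, when an aldehyde carbon is in fact a good electrophile. It thought that a four-membered arrangement would allow only poor orbital overlap, and it expected a very high barrier from that. For C6-N8 the forecaster expected a bond noticeably stretched but still present, since it thought this cleavage would be the price of nitrogen's donation into C3. The forming bond N8-C3 should, in the forecaster's view, stand at a comparable, partly formed distance. With two bonds breaking and one forming, the forecaster expected a saddle point roughly midway along the coordinate.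

Then the calculation, geometry to begin with. The optimised saddle point has an N8-C3 distance of 1.70 Å at the transition state, set against an N8-C3 distance of 1.36 Å at the product end of the path. The blind forecast of 1.85 Å for N8-C3 at the transition state came out 0.15 Å too long, which counts as a hit. The amide bond starts from a C6-N8 distance of 1.36 Å at the reactant end of the path, and the saddle point shows a C6-N8 distance of 1.54 Å at the transition state. On this length, the forecast of 1.80 Å for C6-N8 came out 0.26 Å too long. The third bond goes from a C7-C3 distance of 1.53 Å at the reactant end of the path to a C7-C3 distance of 2.16 Å at the transition state.

The next question is how high the saddle point lies. A word on conventions: what follows is electronic energy at ωB97M-V/def2-TZVP on geometries from B3LYP-D3(BJ)/def2-SVP in the gas phase wherever nothing else is named, with each barrier counted from the minimum at the reactant end of the path. For this step the computed result is a barrier in electronic energy above the minimum at the reactant end of the path at ωB97M-V/def2-TZVP//B3LYP-D3(BJ)/def2-SVP in the gas phase that comes to 59.9 kcal/mol. As to that height, the blind forecast of 58.0 kcal/mol for the barrier in electronic energy above the minimum at the reactant end of the path at ωB97M-V/def2-TZVP//B3LYP-D3(BJ)/def2-SVP in the gas phase came out 1.9 kcal/mol too low, which counts as a hit.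

What remains is where on the path the saddle point sits, and this is a matter of bond orders. Here the charges are IAO charges and the bond orders are of Wiberg's kind, in the IAO basis, at B3LYP-D3(BJ)/def2-SVP. By that count, N8-C3 has covered 49% of the way to its product bond order at the transition state, and C7-C3 has covered 61% of the way to its product bond order. For the amide bond, C6-N8 has covered 36% of the way to its product bond order. Across them, the three forming and breaking bonds have made 49% of their change in bond order on average. Regarding the position, the blind forecast that the transition state would be central holds: the saddle point is central.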